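How close can a forecast made from the structures alone come for this step, item by item?

Let us begin with what the forecaster could see. It had this drawing: `CC(=O)O[C:4](=[CH2:6])[CH2:8][O:1][C:5]#[N:3]>>CC(=O)O[C:4]([CH2:6][N:3]=[C:5]=[O:1])=[CH2:8]`. It also had the list of bonds that change, the level and the medium. It had no number from the calculation.

Read the drawing slowly. In the reactant, C8 links O1 to C4, and C4 carries the oxygen of the acetoxy group and a double bond to C6. O1 is bonded to C5, and C5 is triple-bonded to N3. In the product, N3 sits on C6, and C5 stands between N3 and O1 as the central carbon of the isocyanate. So N3-C6 forms and O1-C8 breaks. C4-C6 drops to a single bond, while C8-C4 rises to a double bond. C5-O1 rises to a double bond too, and N3-C5, drawn triple on the left, is drawn double on the right.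

The step drawn here, read from left to right, is a [3,3]-sigmatropic rearrangement of an allylic cyanate or thiocyanate to an isocyanate or isothiocyanate.

The forecaster reasoned that the oxygen on C4 would stabilize partial positive character building up in the allyl part as O1-C8 lengthens, but was probably mistaken, since an oxygen on the middle carbon cannot share that charge by resonance. It reasoned that the cyanate linkage should give a much more stable isocyanate, so the step should run clearly downhill. The forecaster concluded that the barrier should lie below those of the corresponding all-carbon rearrangements. The forecaster reasoned that a downhill step should have the breaking bond somewhat shorter than the forming one. It also reasoned that nitrogen-carbon distances should run slightly longer than oxygen-carbon ones at comparable bond orders. The forecaster thought that the downhill run should hold bond making a bit toward the reactant, but that bond breaking should already have gone a good way. The forecaster concluded that the transition state should be central.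

Now to the calculation, where the reacting atoms form a ring of six atoms at the transition state. Take the breaking bond. The optimised structures have O1-C8 measuring 1.46 Å at the reactant end of the path and O1-C8 measuring 2.02 Å at the transition state. The forecast of 1.95 Å for O1-C8 proved 0.07 Å too short, which counts as a hit.

Turn to the forming bond. Here the calculation has N3-C6 measuring 1.44 Å at the product end of the path and N3-C6 measuring 2.38 Å at the transition state. The forecast of 2.15 Å for N3-C6 proved 0.23 Å too short.

Energies come next, and unless the sentence names something else, read every energy as enthalpy at B3LYP-D3(BJ)/def2-TZVP on geometries from B3LYP-D3(BJ)/def2-SVP in the gas phase and every barrier as measured from the reactant at its lowest located minimum. The whole step carries a reaction energy of -30.5 kcal/mol between the reactant and the product, each at its lowest located minimum, in enthalpy at B3LYP-D3(BJ)/def2-TZVP//B3LYP-D3(BJ)/def2-SVP in the gas phase. The climb itself comes out as a 12.7 kcal/mol barrier above the reactant at its lowest located minimum, in enthalpy at B3LYP-D3(BJ)/def2-TZVP//B3LYP-D3(BJ)/def2-SVP in the gas phase. The blind forecast of 24.0 kcal/mol for the barrier in enthalpy above the reactant at its lowest located minimum at B3LYP-D3(BJ)/def2-TZVP//B3LYP-D3(BJ)/def2-SVP in the gas phase proved 11.3 kcal/mol too high.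

That leaves the look of the saddle point. Charges are IAO charges and bond orders are Wiberg bond orders in the IAO basis, at B3LYP-D3(BJ)/def2-SVP. The two bonds that form and break stand as N3-C6 with a bond order of 0.20 at the transition state and O1-C8 with a bond order of 0.35. In the allyl part the calculation has C8-C4 with a bond order of 1.35 and C4-C6 with a bond order of 1.53. The cyanate part has C5-O1 with a bond order of 1.52 and N3-C5 with a bond order of 2.38. N3-C6 has made 20% of its change in bond order, and O1-C8 has made 60% of its change in bond order. On average the two forming and breaking bonds stand at 40% of their change in bond order, with a synchronicity of 0.51 at the transition state. The blind forecast that the transition state would be central holds: the saddle point is central.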